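A: Here is the drawing: `[O:7]=[C:6]([NH:4][c:5]1c(C)c(ccc1)Cn1ncc(N2CCNCC2)c(Cl)c1=O)[CH:1]1CCCC[CH2:2]1`. Where do we begin?

B: At the piperazine ring. One of its nitrogens sits on a pyridazinone ring, which carries chlorine beside its carbonyl.

A: And from there?

B: The ring nitrogen on the other side of that carbonyl holds a methylene bridge, and the bridge leads to a benzene ring. A methyl group stands next to the bridge, and C5, next to that methyl, carries N4.

A: What does N4 hold?

B: H4 and C6. C6 bears O7 and C1, and C1 belongs to a cyclohexane ring, with C2 as its ring neighbour. The moving part is C6-N4, with the benzene ring and H4 on its N4 end, and O7 and the cyclohexane ring on its C6 end.

What happens here is a turn around the carbon-nitrogen bond of an N-aryl amide.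

A: Where do the numbers come from?

B: OrbMol v2 (a neural network potential) provided both energies and geometries.

A: Which groups face O7 along the way?

B: At the start C5 stands on the side of O7, and at the end H4 does. At the transition state C5 and H4 straddle the carbonyl plane and lean toward O7.

A: What do the torsions read?

B: At the start the torsion angle O7-C6-N4-H4 is about 175°, at the transition state 71°, at the end about 5°. The torsion O7-C6-N4-C5 reads -60° in the transition state, against about 0° at the start and about 180° at the end.

A: What happens to the bond itself and to N4?

B: C6-N4 passes from 1.37 Å at the start to 1.45 Å in the transition state and to 1.37 Å at the end. The total of the bond angles around N4 moves from 360° through about 340° at the saddle to 360°.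

A: Does anything else turn?

B: A turn about C5-N4 comes with the motion. The group joined through C6-C1 turns as well. The dihedral angle N4-C6-C1-C2 passes from about 150° at the start to -179° in the transition state and to about -115° at the end. C6-C1 goes from 1.53 Å through 1.51 Å at the saddle point to 1.52 Å.

A: What stands behind that calculation?

B: OrbMol v2 imitates ωB97M-V with def2-TZVPD.

A: Is this the only route?

B: Just one of the two paths over the top was computed.

A: What does the passage cost?

B: Counting starts at the first minimum, with gas-phase electronic energy, unless said otherwise. The motion crosses a saddle point 14.7 kcal/mol above the start in electronic energy and takes 13.9 kcal/mol as the free energy of activation at 298 K and one atmosphere (low modes treated after Grimme).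

The path was traced from one initial conformer.

A: Where does it finish?

B: The second minimum sits 2.4 kcal/mol above the first in electronic energy. In free energy at 298 K the end lies at 1.5 kcal/mol against the start.

A: And from there?

B: The molecule faces a return barrier of 12.3 kcal/mol in electronic energy.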